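In `C[CH2:9][O:7][N:6]=[CH2:8]>>C[CH2:9][N+:6]([O-:7])=[CH2:8]`, C9-N6 forms and C9-O7 breaks. Sorted by what happens to the bonds, this step stands with steps that start from one molecule, from two public data sets, recomputed alike, in which likewise a carbon-nitrogen bond forms and a carbon-oxygen bond breaks. Membership goes by the changing bonds and by which of them share an atom, not by what else the molecule bears; the largest member has 10 non-hydrogen atoms.

The starting material is the oxime of formaldehyde with an ethyl group on its oxygen, an open chain of five non-hydrogen atoms. C9 is the methylene carbon of that ethyl group: it carries two hydrogens and the methyl group, and its fourth bond runs to O7. O7 has two single bonds, one to C9 and one to N6. N6 has that single bond to O7 and a double bond to C8. C8 is a methylene end, with two hydrogens on it. Every atom in the drawing is neutral, and the chain holds no ring. The group that travels is the whole ethyl group, which leaves oxygen and lands on the neighbouring nitrogen. One molecule goes in and one comes out, with no outside reagent. What is new in the product is the bond from C9 to N6: N6 now bears the ethyl group, O7 and the double bond to C8, with a formal positive charge, and O7, bonded to N6 alone, bears a formal negative charge. The product is a nitrone.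

Geometries from B3LYP-D3(BJ)/def2-SVP; on them electronic energies in the gas phase, barriers from the minimum at the reactant end of the path. -0.3 kcal/mol: by so much this step's barrier moves from B3LYP/def2-SVP, 74.5 kcal/mol, to B3LYP-D3(BJ)/def2-SVP, 74.2 kcal/mol. The 120 steps of its class computed alike show -0.8 kcal/mol in the median for that change, eight of ten between -1.8 kcal/mol and -0.2 kcal/mol: this step lies inside that span. Here the allowance outweighs the class's median move, -0.8 kcal/mol; for a next step computed alike expect the barrier at B3LYP-D3(BJ)/def2-SVP within 1.0 kcal/mol of its barrier at B3LYP/def2-SVP plus the class's median: the sum lay that near in eight of ten or more of the steps counted. Two distances for this step: 0.3 kcal/mol between its barriers at B3LYP/def2-SVP and at B3LYP-D3(BJ)/def2-SVP as they stand, 0.5 kcal/mol once the median is added (73.7 kcal/mol): the latter is within the allowance; for this one step adding the median widens the miss. The 120 steps counted include this step.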